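The forecaster thought of a matched pair of polarised ends the moment it saw this: `O=C1CC[N+:8](=[CH2:3])[N-:9]1.CO[C:6]#[C:4]C>>CO[C:6]1=[C:4](C)[CH2:3][N:8]2CCC(=O)[N:9]21`. The step drawn here, read from left to right, is a 1,3-dipolar cycloaddition of an azomethine imine to an alkyne. Partner A is `[CH2:3]=[N+:8]1CCC(=O)[N-:9]1`, which bears C3, N8 and N9, and partner B is `C[C:4]#[C:6]OC`, which bears C4 and C6.

Read the drawing with me before anything else. In partner A, C3 is a methylene carbon double-bonded to N8, and N8 carries the plus charge. Its neighbour N9 carries the minus charge and is bonded to the carbonyl carbon of a five-membered ring. In partner B, C4 and C6 are the two ends of a triple bond, with a methoxy group on C6 and a methyl group on C4. Which bonds must change? C3-C4 forms and N9-C6 forms, so a new five-membered ring closes. C3-N8 drops to a single bond, and the triple bond C4-C6 is left as a double bond.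

Now, what would you reason from that drawing alone? The forecaster reasoned that the oxygen of the methoxy group should push electron density onto C4. It reasoned that C4 should then attack the iminium carbon C3, and that the anionic N9 should close onto C6. The forecaster judged the methylene end to be the more electrophilic end of the dipole. C3-C4 was therefore expected to be clearly the shorter of the two forming bonds at the transition state. N9-C6 was expected to trail, because N9 should be delocalised into the carbonyl and C6 should be somewhat shielded by the methoxy group.

And the barrier? The forecaster argued that a rigid alkyne and a dipole stabilised by its ring should keep the barrier away from either extreme. The forecaster reasoned that the methoxy donation and the cationic end should bring it down from that of a plain alkyne. Finally, what should the transition state look like? The forecaster pictured one bond advanced, the other still long and the alkyne only partly bent. The forecaster concluded that the transition state should be central.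

Now you can turn to the calculation. It locates a transition state with a single imaginary frequency of 354i cm-1. Take the carbon-carbon contact to begin with: the optimised structure has C3-C4 measuring 2.14 Å at the transition state. The forecast of 2.15 Å for C3-C4 came out 0.01 Å too long, which counts as a hit. Then look across to the nitrogen end, where you find N9-C6 measuring 2.51 Å. The forecast of 2.45 Å for N9-C6 came out 0.06 Å too short, which counts as a hit. For scale, the finished ring has C3-C4 measuring 1.51 Å at the product end of the path and N9-C6 measuring 1.41 Å. What moves in the imaginary mode? C3-C4 makes up 75% of the stretching of the two forming bonds in the imaginary mode, and N9-C6 makes up 25% of the stretching of the two forming bonds in the imaginary mode.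

How high is the climb, then? One convention comes in here: unless something else is named, an energy here is an electronic energy at ωB97M-V/def2-TZVP on geometries from B3LYP-D3(BJ)/def2-SVP in the gas phase and a barrier is counted from the complex of the two partners. What does it cost to distort the two partners? The electronic distortion energy of partner A at B3LYP-D3(BJ)/def2-SVP in the gas phase, 11.7 kcal/mol, and that of partner B, 11.9 kcal/mol, are about the same. Against that stands an electronic interaction energy of -21.2 kcal/mol between the two distorted partners at the transition state at B3LYP-D3(BJ)/def2-SVP in the gas phase. Next comes a barrier of 2.5 kcal/mol in electronic energy above the separated molecules at B3LYP-D3(BJ)/def2-SVP in the gas phase. The figure to keep in mind is a barrier of 17.2 kcal/mol in electronic energy above the complex of the two partners at ωB97M-V/def2-TZVP//B3LYP-D3(BJ)/def2-SVP in the gas phase. The blind forecast of 16.0 kcal/mol for the barrier in electronic energy above the complex of the two partners at ωB97M-V/def2-TZVP//B3LYP-D3(BJ)/def2-SVP in the gas phase came out 1.2 kcal/mol too low, which counts as a hit. And where does the path end? It ends with a reaction energy that comes to -57.0 kcal/mol in electronic energy between the minima at the two ends of the path at ωB97M-V/def2-TZVP//B3LYP-D3(BJ)/def2-SVP in the gas phase.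

Let us look at the electrons next, and you need one definition for that: the bond orders are of Wiberg's kind, in the IAO basis and the charges are IAO charges, at B3LYP-D3(BJ)/def2-SVP. On the orbital side, partner B offers the HOMO of partner B at -6.2 eV at B3LYP-D3(BJ)/def2-SVP, and partner A offers the LUMO of partner A at -1.7 eV at B3LYP-D3(BJ)/def2-SVP. Which pairing has the narrower gap? The gap from the HOMO of partner B to the LUMO of partner A at B3LYP-D3(BJ)/def2-SVP, 4.5 eV, is smaller than the gap from the HOMO of partner A to the LUMO of partner B at B3LYP-D3(BJ)/def2-SVP, 7.7 eV. How much charge has crossed by the saddle point? In the calculation, partner B has given up 0.08 e of charge at the transition state.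

How far have the bonds come? The bond order of C3-C4 at the transition state, 0.34, is larger than that of N9-C6, 0.17. The old bonds show a bond order of 1.41 for C3-N8 at the transition state and a bond order of 2.33 for C4-C6. Expressed as progress, C3-C4 has made 34% of its change in bond order, and N9-C6 has made 16% of its change in bond order. Does the path break into parts? Along the path the bonds change in one stage, and along the path N9-C6 lags behind C3-C4. Now put the two forming bonds on one scale: the two forming bonds have made 25% of their change in bond order on average at the transition state. Where on the path, then, does the saddle point stand? The blind forecast that the transition state would be central does not hold: the saddle point is early.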